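`Br[c:9]1o[cH:7][cH:4][cH:1]1.CC(=O)OC[CH:5]=[O:3]`

Six reacting atoms form the ring I have to watch. Four of them, C9, C1, C4 and C7, belong to the bromine-bearing ring of `Br[c:9]1o[cH:7][cH:4][cH:1]1`. The other two, C5 and O3, are the carbonyl pair of `CC(=O)OC[CH:5]=[O:3]`. C9 carries the bromine, C7 carries a hydrogen, and C5 carries the acetoxymethyl group.

I see a fork straight away. The carbonyl pair can land on the ring in two ways. One way is `Br[c:9]1o[cH:7][cH:4][cH:1]1.CC(=O)OC[CH:5]=[O:3]>>CC(=O)OC[C@@H:5]1[C@:9]2(Br)O[C@@H:7]([CH:4]=[CH:1]2)[O:3]1`. Here C9-C5 forms and C7-O3 forms, and this pairing goes by the name ortho. The other way is `Br[c:9]1o[cH:7][cH:4][cH:1]1.CC(=O)OC[CH:5]=[O:3]>>CC(=O)OC[C@@H:5]1[C@H:7]2O[C@:9](Br)([CH:1]=[CH:4]2)[O:3]1`. Here C7-C5 forms and C9-O3 forms, and this pairing goes by the name meta. In each drawing C9-C1 drops to a single bond, C4-C7 drops to a single bond, C1-C4 rises to a double bond and C5-O3 drops to a single bond. Each pairing also comes in two shapes, exo and endo, named by the acetoxymethyl group. I now have four paths: exo ortho, endo meta, endo ortho and exo meta.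

Which of the four comes to the lowest barrier? Can one be named at all?

I take the saddle points one at a time. Charges are IAO charges and bond orders are Wiberg bond orders in the IAO basis, at B3LYP-D3(BJ)/def2-SVP. I start with the ortho pairing in its exo shape: on average the two forming bonds stand at 50% of their change in bond order at the transition state of the exo ortho path. Now the meta pairing in its endo shape: on average the two forming bonds stand at 50% of their change in bond order at the transition state of the endo meta path. Back to ortho, this time endo: on average the two forming bonds stand at 50% of their change in bond order at the transition state of the endo ortho path. That leaves meta in its exo shape: on average the two forming bonds stand at 50% of their change in bond order at the transition state of the exo meta path. I can place all four on the path now: the transition state is central in all four paths.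

Next I need the heights. Energies are given in electronic energy at ωB97M-V/def2-TZVP//B3LYP-D3(BJ)/def2-SVP in the gas phase and a barrier is counted from the separated molecules, unless something else is named. Setting the four side by side, in rising order of the barrier in electronic energy above the separated molecules at ωB97M-V/def2-TZVP//B3LYP-D3(BJ)/def2-SVP in the gas phase: the endo ortho path, 20.8 kcal/mol, and the endo meta path, 21.7 kcal/mol, about the same; the exo meta path, 23.2 kcal/mol; the exo ortho path, 24.9 kcal/mol. I look straight at the two endo paths: the barrier in electronic energy above the separated molecules at ωB97M-V/def2-TZVP//B3LYP-D3(BJ)/def2-SVP in the gas phase of the endo ortho path and that of the endo meta path lie 0.9 kcal/mol apart, which counts as about the same. I commit to this reading: the endo ortho path and the endo meta path lie too close to name a winner. For the exo ortho path, the barrier in electronic energy above the separated molecules at ωB97M-V/def2-TZVP//B3LYP-D3(BJ)/def2-SVP in the gas phase of the endo ortho path lies 4.1 kcal/mol below that of the exo ortho path. For the exo meta path, the barrier in electronic energy above the separated molecules at ωB97M-V/def2-TZVP//B3LYP-D3(BJ)/def2-SVP in the gas phase of the endo ortho path lies 2.4 kcal/mol below that of the exo meta path.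

What sets the saddle points apart? How evenly do the two new bonds grow on each path? In rising order of the synchronicity at the transition state: the endo meta path, 0.71, and the exo meta path, 0.72, about the same; the endo ortho path, 0.81, and the exo ortho path, 0.84, about the same. On the meta pairing I can name the bond in question, endo shape here: at the transition state of the endo meta path, C9-O3 is less advanced than C7-C5. The exo shape gives the same kind of statement: at the transition state of the exo meta path, C9-O3 is less advanced than C7-C5.

Now the charges on the pair that meets at O3. In the ortho pairing C7 meets O3. The endo ortho path shows a charge of 0.19 e on C7 at the transition state of the endo ortho path and a charge of -0.48 e on O3. In the meta pairing C9 meets O3. The endo meta path shows a charge of 0.22 e on C9 at the transition state of the endo meta path and a charge of -0.50 e on O3.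

I still owe the product side, with `CC(=O)OC[C@H]1O[C@H]2C=C[C@]1(Br)O2` from the endo ortho path and `CC(=O)OC[C@H]1O[C@@]2(Br)C=C[C@@H]1O2` from the endo meta path. Lining up all four, in rising order of the reaction energy in electronic energy between the separate, relaxed molecules of the two sides at ωB97M-V/def2-TZVP//B3LYP-D3(BJ)/def2-SVP in the gas phase: the endo ortho path, -3.2 kcal/mol, and the exo meta path, -2.8 kcal/mol, and the endo meta path, -2.7 kcal/mol, about the same; the exo ortho path, -1.4 kcal/mol.

I finish with a second set of barriers for the same four saddle points. The endo ortho path has an 18.2 kcal/mol barrier in electronic energy above the separated molecules at B3LYP-D3(BJ)/def2-SVP in the gas phase on the endo ortho path. The endo meta path has a 19.4 kcal/mol barrier in electronic energy above the separated molecules at B3LYP-D3(BJ)/def2-SVP in the gas phase on the endo meta path. The exo meta path has a 20.8 kcal/mol barrier in electronic energy above the separated molecules at B3LYP-D3(BJ)/def2-SVP in the gas phase on the exo meta path. The exo ortho path has a 22.9 kcal/mol barrier in electronic energy above the separated molecules at B3LYP-D3(BJ)/def2-SVP in the gas phase on the exo ortho path.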